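`C[C:2](C)=[S+:3][O-:8].COC[C:7](C(=O)OC)=[CH2:1]`

Two methyl groups sit on C2 of the sulfine, and an ester group and a methoxymethyl group sit on C7 of the alkene, in `C[C:2](C)=[S+:3][O-:8].COC[C:7](C(=O)OC)=[CH2:1]>>COC[C@:7]1(C(=O)OC)[C:2](C)(C)[S:3][O:8][CH2:1]1`. As drawn, from left to right, this step is a 1,3-dipolar cycloaddition of a sulfine (a thiocarbonyl oxide) to an alkene. Take the left side molecule by molecule, as you would at the drawing board. In the sulfine `C[C:2](C)=[S+:3][O-:8]`, C2 is double-bonded to S3, S3 carries a formal positive charge, and O8 on S3 carries a formal negative charge. In the alkene `[CH2:1]=[C:7](COC)C(=O)OC`, C7 is double-bonded to C1, a plain methylene end with two hydrogens on it. The right side is a single molecule, `COC[C@@:7]1(C(=O)OC)[CH2:1][O:8][S:3][C:2]1(C)C`, a five-membered ring running C7, C2, S3, O8, C1 and back to C7, drawn with no formal charges. Two bonds are new. C2-C7 forms, joining the carbon with the two methyl groups to the carbon with the ester and the methoxymethyl group. O8-C1 forms, tying the oxygen to the methylene end. Neither double bond survives as drawn: C2-S3 drops to a single bond, and C7-C1 drops to a single bond. The four groups named at the start now stand on neighbouring ring atoms. C7 is a stereocentre on the right side, and the drawing gives one mirror form of it.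

A reaction energy here is the product side's energy less the reactant side's, taken between the separate, relaxed molecules of the two sides; in this class two molecules become one; the level is B3LYP-D3(BJ)/def2-SVP in the gas phase, for geometries and harmonic frequencies too. The correction of this step is +4.8 kcal/mol: its reaction energy is -35.9 kcal/mol in electronic energy and -31.1 kcal/mol with zero-point energy. The correction is a change in zero-point energy, the energy that every vibration keeps even at absolute zero: two molecules end as one, so free motion has turned into further vibrations, and the product side holds more zero-point energy. Whatever the class, over 22,029 computed steps in which two molecules become one, the largest with 28 non-hydrogen atoms, the corrections centre on a median of +4.5 kcal/mol, with four in five between +3.4 kcal/mol and +5.6 kcal/mol; so a step of no known class is estimated by its electronic reaction energy plus 4.5 kcal/mol, with 1.1 kcal/mol as the margin. That margin comes from the classes counted, most of them cycloadditions, and holds less often outside them. +4.7 kcal/mol is the median correction of 512 counted steps of this one class; four in five of them lie from +4.3 kcal/mol to +5.1 kcal/mol; this step's own correction lies inside that range. On a further step of the class the estimate of the reaction energy with zero-point energy is its electronic reaction energy plus 4.7 kcal/mol, give or take 0.4 kcal/mol, as far as that range reaches from the median; the margins told here describe the correction's spread, not the reaction energy's accuracy. This step by the coarser rule: -31.4 kcal/mol, against -31.1 kcal/mol from the calculation, a gap of 0.3 kcal/mol, inside that rule's margin of 1.1 kcal/mol. By the class's median, -35.9 kcal/mol plus 4.7 kcal/mol, the estimate for this step is -31.2 kcal/mol: a gap of 0.1 kcal/mol to the computed -31.1 kcal/mol, inside the class's margin of 0.4 kcal/mol; here the class's rule comes nearer. The def2-SVP basis is too small for the bonds of oxidised sulfur. B3LYP-D3(BJ)/def2-SVP puts this step's electronic reaction energy too low: on the same geometries ωB97M-V/def2-TZVP gives -28.8 kcal/mol.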